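The question is which bonds change between the labelled atoms in the step `[H]/N=[CH:2]\[C:6](=C)C.C[NH:5][CH:1]=O>>[H]/N=[CH:2]\[NH:5]C.C=[C:6](C)[CH:1]=O`, and what barrier the calculation gives for that change. In `[H]/N=[CH:2]\[C:6](=C)C`, C2 is an imine carbon: it bears one hydrogen, a double bond to a nitrogen that carries a hydrogen, and a single bond to C6. C6 is an alkene carbon that bears a methyl group and, through its double bond, a terminal methylene group. In the partner `C[NH:5][CH:1]=O`, a formamide, C1 is the carbonyl carbon and bears one hydrogen and the oxygen, while N5 is the amide nitrogen and bears a methyl group and one hydrogen.

A class means here the same pattern of bonds that form, break or change their order, between the same elements; its members are steps of two public data sets, computed anew.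

Four atoms react, two from each molecule: C2 and C6 of the imine, C1 and N5 of the amide. C6-C2 breaks and N5-C1 breaks in this step. C1-C6 forms and N5-C2 forms in the same step. At the saddle point the reacting atoms C1, C6, C2 and N5 form a ring of four atoms. No hydrogen changes its place, and the carbon-nitrogen double bond at C2, the carbon-carbon double bond at C6 and the carbonyl group at C1 all stand in the products as drawn in the reactants. New in `[H]/N=[CH:2]\[NH:5]C` is N5-C2: C2 now bears the imine nitrogen and N5, which keeps its methyl group and its hydrogen. New in `C=[C:6](C)[CH:1]=O` is C1-C6: C6 now bears the formyl group, along with its methyl and methylene groups.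

Barriers from the separated molecules, in electronic energy, in the gas phase, on geometries optimised at B3LYP-D3(BJ)/def2-SVP. This step's barrier is 88.0 kcal/mol at B3LYP/def2-SVP and 79.9 kcal/mol at B3LYP-D3(BJ)/def2-SVP: it moves by -8.1 kcal/mol. Among the 34 steps of its class computed alike the median move is -8.1 kcal/mol; between -9.6 kcal/mol and -6.8 kcal/mol lie eight of ten: this step lies inside that span. What to allow for on a next step of this class computed alike: 1.5 kcal/mol around the barrier at B3LYP/def2-SVP with the class's median added, as in eight of ten or more of these steps. On this step itself 88.0 kcal/mol with the median added gives 79.9 kcal/mol, 0.0 kcal/mol from the 79.9 kcal/mol at B3LYP-D3(BJ)/def2-SVP: within that allowance; with nothing added the two barriers lie 8.1 kcal/mol apart; this step is itself among the 34 steps counted.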